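Take the bonds that have to be made and broken in `C=C/[CH:9]=[N+:8](/C)[O-:2].COC[N:5]=[CH2:7]>>C=C[C@H:9]1[N:8](C)[O:2][CH2:7][N:5]1COC`, and name them by their atoms as we go. The step drawn here, read from left to right, is a 1,3-dipolar cycloaddition of a nitrone to an imine. Which bonds are new? Two bonds form, C9-N5 and O2-C7. And what happens to the double bonds you see on the left? C9-N8 drops to a single bond, and N5-C7 drops to a single bond. Now look at what sits at the reacting atoms. In the nitrone, N8 has a formal positive charge and bears a methyl group, O2 has a formal negative charge, and C9 bears a vinyl group and one hydrogen. In the imine, C7 is a bare methylene end, and N5 bears the methoxymethyl group. What do you get on the right? The product holds a new five-membered ring of O2, N8, C9, N5 and C7, with no formal charge left on N8 or O2, and C9 is now a stereocentre. On geometries from B3LYP-D3(BJ)/def2-SVP throughout: electronic energies in the gas phase, with barriers from the separated molecules. This step's numbers are for its exo transition state. This step's barrier is 16.0 kcal/mol at M06-2X/def2-TZVP and 15.1 kcal/mol at ωB97M-V/def2-TZVP: it moves by -0.9 kcal/mol. The class's own record, 64 steps computed alike: a median move of -0.7 kcal/mol, eight of ten from -1.1 kcal/mol to -0.3 kcal/mol: this step lies inside that span. For a next step computed alike expect the barrier at ωB97M-V/def2-TZVP within 0.4 kcal/mol of its barrier at M06-2X/def2-TZVP plus the class's median: in the class itself that held for eight of ten or more of the steps. If nothing is added, this step's barrier at M06-2X/def2-TZVP is 0.9 kcal/mol off the one at ωB97M-V/def2-TZVP; adding the median gives 15.3 kcal/mol and leaves 0.2 kcal/mol: within the allowance. This step is itself among the 64 steps counted.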